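The question is this: when `C1CC1[C:8]#[CH:2]` meets `C[S:1][OH:7]`, which of the two ways of adding across the triple bond has the lower barrier, and how do the two transition states compare? Both paths start from these same two molecules and differ in where the atoms of the partner go. In the alkyne, C2 is the end carbon and carries a hydrogen, while C8 carries the cyclopropyl group. In the partner, S1 carries a methyl group and O7, and O7 carries H7. Each path takes H7 off O7, puts it on one carbon of the triple bond and binds S1 to the other carbon, all in the same step.

One path, sulfur at less substituted carbon, is drawn as `C1CC1[C:8]#[CH:2].C[S:1][OH:7]>>C[S@@:1](/[CH:2]=[CH:8]/C1CC1)=[O:7]`. Here C2-S1 forms, C8-H7 forms and O7-H7 breaks, giving `C[S@:1](=[O:7])/[CH:2]=[CH:8]/C1CC1`, with sulfur on C2 and the cyclopropyl group on C8. The other path, sulfur at more substituted carbon, is drawn as `C1CC1[C:8]#[CH:2].C[S:1][OH:7]>>C[S@@:1]([C:8](C1CC1)=[CH2:2])=[O:7]`. Here C8-S1 forms, C2-H7 forms and O7-H7 breaks, giving `[CH2:2]=[C:8](C1CC1)[S@:1](C)=[O:7]`, with sulfur and the cyclopropyl group both on C8 and two hydrogens on C2. On both paths the carbon-carbon triple bond drops to a double bond and S1-O7 rises from a single to a double bond.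

The changes are followed through bond orders, and by bond order is meant the Wiberg bond order in the IAO basis, at B3LYP-D3(BJ)/def2-SVP. Three questions are open. How far has each forming bond come at its transition state? How high is each barrier? And once the barriers stand, what do the two transition states show side by side?

Start with the sulfur at less substituted carbon path, whose new bonds are C2-S1 and C8-H7. For the new bond to sulfur, C2-S1 has covered 47% of the way to its product bond order at the transition state of the sulfur at less substituted carbon path. For the new bond to hydrogen, C8-H7 has covered 36% of the way to its product bond order. The sulfur at more substituted carbon path has the same two kinds of new bond, with the carbons exchanged. On the sulfur side, C8-S1 has covered 43% of the way to its product bond order at the transition state of the sulfur at more substituted carbon path. On the hydrogen side, C2-H7 has covered 38% of the way to its product bond order.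

These are the two saddle points; how high do they lie? Here the level is ωB97M-V/def2-TZVP//B3LYP-D3(BJ)/def2-SVP in the gas phase, energies are told in electronic energy and a barrier is measured from the separated molecules, save where something else is named. Side by side, going from the sulfur at more substituted carbon path to the sulfur at less substituted carbon path raises the barrier in electronic energy above the separated molecules at ωB97M-V/def2-TZVP//B3LYP-D3(BJ)/def2-SVP in the gas phase by 1.8 kcal/mol, from 12.7 kcal/mol to 14.5 kcal/mol. For the verdict, the sulfur at more substituted carbon path is favoured over the sulfur at less substituted carbon path, of the paths computed.

What of the two products, the end points of the two paths? Set against each other, the reaction energy in electronic energy between the separate, relaxed molecules of the two sides at ωB97M-V/def2-TZVP//B3LYP-D3(BJ)/def2-SVP in the gas phase on the sulfur at more substituted carbon path, -31.1 kcal/mol, and that on the sulfur at less substituted carbon path, -31.6 kcal/mol, are about the same.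

Next come the transition states themselves. What do they show when set next to each other? The two paths are about the same in the mean share of their change in bond order that the three forming and breaking bonds have made and the share of its change in bond order that O7-H7 has made, all at the transition state. How evenly do the bonds change on each path? The calculation finds a synchronicity of 0.91 at the transition state of the sulfur at less substituted carbon path and a synchronicity of 0.96 at the transition state of the sulfur at more substituted carbon path. What happens to H7 as it moves between O7 and carbon? Each path has a breaking bond to H7 and a forming bond to H7, and these two can be compared directly. At the transition state of the sulfur at less substituted carbon path, O7-H7 and C8-H7 are about equally far along. In the same way, at the transition state of the sulfur at more substituted carbon path, O7-H7 and C2-H7 are about equally far along. The same two transition states also carry a second pair of barriers, and the barrier in electronic energy above the separated molecules at B3LYP-D3(BJ)/def2-SVP in the gas phase on the sulfur at more substituted carbon path, 6.8 kcal/mol, is lower than that on the sulfur at less substituted carbon path, 8.9 kcal/mol.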